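`CC(C)(C1OCCO1)[c:1]1[n:2][s:8][c:6](=O)[o:7]1`

Notes to self, groups first, as drawn. C1 is a ring carbon, and the substituent it carries is a quaternary carbon with two methyl groups and a dioxolane ring, attached through the acetal carbon between that ring's two oxygens. C6, the other ring carbon, carries a carbonyl oxygen and has S8 and O7 as its ring partners.

The reaction as drawn: `CC(C)(C1OCCO1)[c:1]1[n:2][s:8][c:6](=O)[o:7]1>>CC(C)(C1OCCO1)[C:1]#[N+:2][S-:8].O=[C:6]=[O:7]`.

As drawn, from left to right, this step is a loss of carbon dioxide from a 1,3,4-oxathiazol-2-one to a nitrile sulfide.

The left side is a single neutral molecule, built around a five-membered heterocycle with no formal charges drawn on it. The right side has two molecules. One is carbon dioxide, made up of C6, O7 and the carbonyl oxygen. The other is the nitrile sulfide, an open chain ending in S8, with the quaternary carbon on C1 at its other end. It has a formal plus charge on N2 and a formal minus charge on S8.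

Two bonds break: C1-O7 and S8-C6. Cutting both opens the ring and separates the C6 unit from the rest. No bond forms between atoms that were unbonded on the left. C1-N2 is a ring bond on the left and a triple bond on the right. C6-O7 rises to a double bond.

The geometries, the harmonic frequencies and the energies all come from one level, B3LYP-D3(BJ)/def2-SVP in the gas phase; for both reaction energies the reactant side's energy is taken off the product side's: a difference between the separate, relaxed molecules of the two sides; throughout this class one molecule becomes two; 298.15 K, every species an ideal gas at 1 atm. In electronic energy the reaction energy is 14.2 kcal/mol, in free energy -0.2 kcal/mol: this step's correction comes to -14.4 kcal/mol. The entropy term alone comes to -13.1 kcal/mol: two molecules move and turn freely where one did, and what was vibration is now free motion; beside the entropy term stands -1.3 kcal/mol of zero-point energy and thermal enthalpy. Whatever the class, over 8,144 computed steps in which one molecule becomes two, the largest with 24 non-hydrogen atoms, the corrections have their median at -15.1 kcal/mol; -17.1 kcal/mol to -13.3 kcal/mol holds four in five; a step of an unknown class can go by this: take 15.1 kcal/mol off its electronic reaction energy, give or take 2.0 kcal/mol. The margin is too narrow for some kinds of splitting, though, which take off about 18 kcal/mol. Among 261 counted steps of this class the median correction is -14.0 kcal/mol; -14.4 kcal/mol to -13.8 kcal/mol holds four in five; this step's own correction lies at the lower end of that range. To estimate the reaction energy in free energy of a further step of this class, take 14.0 kcal/mol off its electronic reaction energy and allow 0.4 kcal/mol (how far that range reaches from its median); what the margin covers is the correction's spread, not the error of a reaction energy. For this step the coarser estimate is -0.9 kcal/mol, the computed value -0.2 kcal/mol: 0.7 kcal/mol away, inside the coarser rule's margin of 2.0 kcal/mol. With the class's median instead, 14.2 kcal/mol less 14.0 kcal/mol makes 0.2 kcal/mol, 0.4 kcal/mol away from the computed -0.2 kcal/mol, inside the class's margin of 0.4 kcal/mol; here the class's rule comes nearer.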